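Let us start with the bonds, and you can follow them on the labelled reaction `C=[CH:9][NH:4][C:8](=O)[NH:2]C>>C=[CH:9][NH:2]C.O=[C:8]=[NH:4]`. N2-C9 forms. N4-C9 breaks, and N2-C8 breaks as well. What does that do to the molecule? In the reactant `C=[CH:9][NH:4][C:8](=O)[NH:2]C` the carbonyl carbon C8 sits between two nitrogen atoms: N4, which carries the vinyl carbon C9, and N2, which carries the methyl group. The vinyl carbon leaves one nitrogen and ends on the other, and what remains of the middle of the molecule departs as `[NH:4]=[C:8]=O`. The other product is `C=CNC`. In the drawn structures N4-C8 rises to a double bond.

Which atoms take part at the saddle point? You can count them: N2, C8, N4 and C9. At the transition state the reacting atoms form a ring of four atoms.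

Now you need energies, and you must know what kind they are. Here is the convention: what follows is electronic energy at B3LYP-D3(BJ)/def2-SVP in the gas phase wherever nothing else is named, with each barrier counted from the minimum at the reactant end of the path. The saddle point and the minima on both sides of it were optimised at that level, and every other level is a single point on those geometries.

How high is the barrier, and how does the number differ from one level to another? For this step, on the geometries optimised at B3LYP-D3(BJ)/def2-SVP, the saddle point's and those of the minima on both sides, the barrier in electronic energy above the minimum at the reactant end of the path in the gas phase comes to 70.8 kcal/mol at B3LYP-D3(BJ)/def2-SVP, 71.4 kcal/mol at B3LYP/def2-SVP and 68.3 kcal/mol at ωB97M-V/def2-TZVP.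

Take the two other levels one at a time. What is the shift when the dispersion correction is left out of the name? Here, set against B3LYP-D3(BJ)/def2-SVP, B3LYP/def2-SVP//B3LYP-D3(BJ)/def2-SVP moves the barrier, counted from the minimum at the reactant end of the path, by 0.6 kcal/mol, which counts as about the same, both in electronic energy in the gas phase. Where does the step end in energy there? The computed answer is a reaction energy of 17.0 kcal/mol in electronic energy between the minima at the two ends of the path at B3LYP/def2-SVP//B3LYP-D3(BJ)/def2-SVP in the gas phase, beside a reaction energy of 17.1 kcal/mol in electronic energy between the minima at the two ends of the path at B3LYP-D3(BJ)/def2-SVP in the gas phase.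

And the remaining level? For that one, set against B3LYP-D3(BJ)/def2-SVP, ωB97M-V/def2-TZVP//B3LYP-D3(BJ)/def2-SVP lowers the barrier, counted from the minimum at the reactant end of the path, by 2.4 kcal/mol, both in electronic energy in the gas phase. For the two ends of the path the calculation gives a reaction energy of 16.4 kcal/mol in electronic energy between the minima at the two ends of the path at ωB97M-V/def2-TZVP//B3LYP-D3(BJ)/def2-SVP in the gas phase.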